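How do two hydrogens travel from a cyclohexadiene ring onto an alkyne, and how high is the barrier on the way?

Let us start at the reactant end of the path, with the two molecules as drawn: `CN(C)C(=O)[C:9]1=[CH:1][CH2:8][CH2:10][CH:7]=[CH:5]1.Cl[C:6]#[CH:12]>>CN(C)C(=O)[c:9]1[cH:1][cH:8][cH:10][cH:7][cH:5]1.Cl[CH:6]=[CH2:12]`.

Read the ring of `CN(C)C(=O)[C:9]1=[CH:1][CH2:8][CH2:10][CH:7]=[CH:5]1` atom by atom. It has six members: C9, C1, C8, C10, C7 and C5. C9 carries the dimethylamide group and is double-bonded to C1, and C7 is double-bonded to C5. Between those two double bonds lie C8 and C10, joined to each other, and these are the two ring carbons with two hydrogens each. One hydrogen on C8 is named H8, and one on C10 is named H10. The other molecule, `[CH:12]#[C:6]Cl`, has a triple bond between C6 and C12; C6 carries the chlorine and C12 carries a hydrogen.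

Now compare the two sides of the reaction. H8 leaves C8 for C12, and H10 leaves C10 for C6. Two bonds form, H8-C12 and H10-C6, and two break, H8-C8 and C10-H10. On the right the ring is a benzene ring that still carries the dimethylamide group, and C6 and C12 are joined by a double bond, with the chlorine still on C6.

As drawn, from left to right, this step is a transfer of two hydrogens from a cyclohexadiene to an alkyne, drawn as one step.

One convention for the energies: unless something else is named, barriers are counted from the complex of the two partners and given in electronic energy, in the gas phase, at B3LYP-D3(BJ)/def2-SVP. And one for the bonds: the bond orders are of Wiberg's kind, in the IAO basis and the charges are IAO charges.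

Now follow H8 between C8 and C12, and H10 between C10 and C6. 23% of the way along the stretch of the path in which the bonds change, the electronic energy at B3LYP-D3(BJ)/def2-SVP in the gas phase lies 23.2 kcal/mol above the complex of the two partners; H8-C12 measures 1.78 Å (bond order 0.10), H10-C6 measures 1.78 Å (0.10), H8-C8 measures 1.12 Å (0.82), C10-H10 measures 1.12 Å (0.83).

Where does the transition state lie? 44% of the stretch of the path in which the bonds change lies before the transition state. The climb to it is a 28.6 kcal/mol barrier at B3LYP-D3(BJ)/def2-SVP in the gas phase, in electronic energy, above the complex of the two partners. Recounted at a second level of theory, the climb is a 37.7 kcal/mol barrier at ωB97M-V/def2-TZVP//B3LYP-D3(BJ)/def2-SVP in the gas phase, in electronic energy, above the complex of the two partners.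

How far have H8-C8, C10-H10, H8-C12 and H10-C6 come at that saddle point? Early or late is judged here by the bond orders: on average the four forming and breaking bonds have come 31% of their way at the transition state (early under 40%, late over 60%), which makes it early; the place on the way, in per cent of the stretch, is a second measure.

Do H8-C8, C10-H10, H8-C12 and H10-C6 change together or one after the other? Along the path H8-C8 and C10-H10 change together, and along the path H10-C6 and H8-C12 change together. H8-C8 and H8-C12 are about equally far along at the transition state, and C10-H10 and H10-C6 are about equally far along at the transition state. The path runs in one stage.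

Now look again at H8 and H10, between the same pairs of carbons. 75% of the way along the stretch of the path in which the bonds change, the electronic energy at B3LYP-D3(BJ)/def2-SVP in the gas phase lies 12.5 kcal/mol below the complex of the two partners; H8-C12 measures 1.10 Å (bond order 0.84), H10-C6 measures 1.09 Å (0.82), H8-C8 measures 1.73 Å (0.09), C10-H10 measures 1.66 Å (0.11).

The path goes on beyond the point at 75% of that stretch: the energy there is still 48.3 kcal/mol above the minimum at the product end of the path. The step comes out at a -60.8 kcal/mol reaction energy at B3LYP-D3(BJ)/def2-SVP in the gas phase, in electronic energy, between the minima at the two ends of the path.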